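Read the groups around the reacting atoms off the drawn reaction: `C(=C/C=C/C(C)=C/C[OH:2])\c1cc(c2-c1c(ccc(c2)C(C)C)C)C.c1c[n+:1]([C:4](C)=O)cn1C.[O-:6]C(C(C)C)=O>>c12cc(C(C)C)ccc(c-2c(cc1C)/C=C/C=C/C(=C/C[O:2][C:4](=O)C)C)C.[OH:6]C(C(C)C)=O.[n:1]1cn(cc1)C`. O2 carries H2 and sits on a methylene group. The carbon next to that methylene group belongs to a chain of three alternating carbon-carbon double bonds, and the chain ends on a fused ring system.

C4 is the carbonyl carbon of the acetyl group: it carries a methyl group and a doubly bonded oxygen, and its remaining bond goes to N1. N1 belongs to a five-membered ring with a second nitrogen, which bears a methyl group, and the formal positive charge of the acetyl methylimidazolium is drawn on N1. O6 belongs to the carboxylate group of the isobutyrate and bears the formal negative charge; the carbon of that group carries an isopropyl group.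

What has to change between the two sides? O2-C4 forms and H2-O6 forms; C4-N1 breaks and O2-H2 breaks. The drawing shows an acyl transfer from an acyl imidazolium ion to an alcohol, with a carboxylate taking the proton.

O2 stands in both changes: it is bonded to H2 on the left and to C4 on the right. C4 is bonded to N1 on the left, and the former H2 is bonded to O6 on the right, where N1 is a neutral ring nitrogen.

At the saddle point, how long is the new bond to C4, and how long is C4-N1? Does H2 sit nearer O2 or nearer O6?

On the reactant side, the bonds that break show C4-N1 of length 1.46 Å at the path's reactant end and O2-H2 measuring 0.99 Å at the start of the path. The calculated saddle point shows 1.92 Å for O2-C4 and 1.15 Å for H2-O6 and 1.52 Å for C4-N1 and 1.27 Å for O2-H2 in the transition state. On the product side, the new bonds show O2-C4 at 1.34 Å at the product end of the path and H2-O6 measuring 0.99 Å at the end of the path.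

A second measure of the saddle point comes next: GFN2-xTB provided the Wiberg bond orders. Around C4, the calculation gives an O2-C4 bond order of 0.35 at the transition state beside a C4-N1 bond order of 0.81. Around H2, the same structure has an H2-O6 bond order of 0.50 beside an O2-H2 bond order of 0.33.

How high is the climb to this saddle point? For the energies, the measure is gas-phase electronic energy, from the starting minimum; at the start of the path the molecules form one complex. Behind both geometries and energies stands a neural network potential named OrbMol v2. The potential stands in for ωB97M-V/def2-TZVPD. A small network taught on like steps at the potential's target DFT level corrected each electronic energy. The calculation shows a barrier that comes to 9.9 kcal/mol. One arrangement and conformer of the partners was followed, and a lower one is not ruled out.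

Where does the step end? The products close the step with a reaction energy of -24.7 kcal/mol from one end of the path to the other, where the products stay together as one complex. The electronic energies include no zero-point energy, while a hydrogen moves in this step. The drawing leaves out a hydrogen bond from the former H2 to a carbonyl oxygen, present at the end. At the end of this path the imidazole has left the carbon; a shallow tetrahedral adduct on the way is not ruled out at the reference level.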